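`CO[C:6]1=[C:3](C)[CH2:5][C:2](=O)[O:8][CH2:1]1>>CO[C:6]([C:3](C)=[CH2:5])=[CH2:1].O=[C:2]=[O:8]`

`CO[C:6]1=[C:3](O[Si](C)(C)C)[CH2:5][C:2](=O)[O:8][CH2:1]1>>CO[C:6]([C:3](O[Si](C)(C)C)=[CH2:5])=[CH2:1].O=[C:2]=[O:8]`

Read from left to right, both reactions drawn here are of one class: each is a retro-hetero-Diels-Alder loss of carbon dioxide from a 3,6-dihydro-2-pyranone to a diene.

The methyl member and the trimethylsiloxy member differ at a single position: C3 carries a methyl group in the methyl member and, bonded through oxygen, a trimethylsiloxy group in the trimethylsiloxy member. Each reactant is a six-membered cyclic ester with one carbon-carbon double bond in the ring. Around the ring, the methylene carbon C1 is bonded to the ring oxygen O8, O8 to the carbonyl carbon C2, C2 to the methylene carbon C5, C5 to C3, C3 through the double bond to C6, and C6 back to C1; C6 also bears a methoxy group. In both reactions C5-C2 and C1-O8 break, and no bond forms between atoms that were unbonded. Within the remaining framework, C5-C3 rises to a double bond, C6-C1 rises to a double bond, C3-C6 drops to a single bond and O8-C2 rises to a double bond. The varied group sits on C3, an atom that neither gains nor loses a neighbour, and C3 is next to C5, one end of the breaking C5-C2 bond. The products are carbon dioxide, built from C2 and its two oxygens, and an open-chain diene whose terminal methylene carbons are C1 and C5, with the methoxy group on C6 and the varied group on C3.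

All barriers here are electronic energies in the gas phase; both levels use one set of geometries, optimised at B3LYP-D3(BJ)/def2-SVP; which barrier is the lower is said only for gaps over 1.0 kcal/mol; the two barriers have the same kind of zero: the reactant at its lowest located minimum.

At B3LYP/def2-SVP one finds a barrier of 38.7 kcal/mol for the methyl member and of 32.3 kcal/mol for the trimethylsiloxy member, a gap of 6.4 kcal/mol with the trimethylsiloxy member as the lower.

For the methyl member the barrier at B3LYP-D3(BJ)/def2-SVP is 37.9 kcal/mol, for the trimethylsiloxy member it is 30.8 kcal/mol, a gap of 7.1 kcal/mol with the trimethylsiloxy member as the lower.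

The barriers move by -0.8 kcal/mol for the methyl member and by -1.5 kcal/mol for the trimethylsiloxy member between B3LYP/def2-SVP and B3LYP-D3(BJ)/def2-SVP; the gap, the trimethylsiloxy member's barrier less the methyl member's, goes from -6.4 kcal/mol to -7.1 kcal/mol: a move of 0.7 kcal/mol.

Across 387 counted pairs of 306 reactions in this class, barriers move by 0.9 kcal/mol in the median, gaps by 0.4 kcal/mol, each taken without its sign; in eight of ten pairs the gap moves by 1.0 kcal/mol at most; of the 253 pairs whose gap is called at B3LYP/def2-SVP, the order at B3LYP-D3(BJ)/def2-SVP is the same in 236, the reverse in none and too close to call in 17; this pair is among those counted.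

For a further pair of this class, take the gap at B3LYP/def2-SVP as the estimate of the gap at B3LYP-D3(BJ)/def2-SVP, usually to within 1.0 kcal/mol; a single barrier is another matter: its median move, 0.9 kcal/mol, is at least twice the gap's, 0.4 kcal/mol; the 1.0 kcal/mol comes from the spread of the gaps' moves and says nothing of the error of either level.

For this pair the gap's move is 0.7 kcal/mol: within the 1.0 kcal/mol that covers eight cases of ten; the pair's order holds: the trimethylsiloxy member has the lower barrier at B3LYP/def2-SVP and at B3LYP-D3(BJ)/def2-SVP.

How often such an estimate holds was counted on some computed cases of the class; for further cases it may hold less often.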